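In `CO[C:5]1=[C:9](C)[C@H:7]2[C:1](=O)[O:6][C@@H:11]1[CH:3]=[C:4]2C(F)(F)F>>O=[C:1]=[O:6].CO[c:5]1[cH:11][cH:3][c:4](C(F)(F)F)[cH:7][c:9]1C`, the bonds to be broken are C7-C1 and C11-O6, and no bond has to be made between atoms that start apart: the product side holds no link absent on the left. The step drawn here, read from left to right, is a retro-Diels-Alder loss of carbon dioxide from the bicyclic adduct of a 2-pyrone and an alkyne.

The reactant is a bicyclic compound with two bridgehead carbons, C7 and C11, each bearing one hydrogen. Three bridges of two atoms each join them. One bridge runs through C9 and C5, which are joined by a double bond; C9 carries a methyl group and is bonded to C7, while C5 carries a methoxy group and is bonded to C11. A second bridge runs through C4 and C3, also joined by a double bond; C4 carries the trifluoromethyl group and is bonded to C7, while C3 carries a hydrogen and is bonded to C11. The third bridge is the ester link: C1, with its carbonyl oxygen, is bonded to C7, and O6 is bonded to C11.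

The product side holds two separate molecules. One is carbon dioxide, made of C1, O6 and the carbonyl oxygen of the bridge; O6-C1 rises to a double bond. The other is a benzene ring built from C5, C9, C7, C4, C3 and C11, in which C5 and C4 stand para to each other. C7-C4, C7-C9, C3-C11 and C11-C5, drawn single on the left, gain double-bond character. C4-C3 and C9-C5, drawn double on the left, become ring bonds of that benzene ring.

By reaction energy is meant the difference between the separate, relaxed molecules of the two sides; all energies are electronic energies in the gas phase; the two levels differ in how the energy is computed, not in the structures: the geometries are those of B3LYP-D3(BJ)/def2-SVP. For this step the calculation gives a reaction energy of -50.7 kcal/mol at B3LYP-D3(BJ)/def2-SVP and of -47.4 kcal/mol at ωB97M-V/def2-TZVP: the reaction energy shifts by +3.3 kcal/mol. Over 367 counted steps of this class, the median shift is +3.6 kcal/mol, with eight of ten between +3.0 kcal/mol and +4.4 kcal/mol; this step is among those counted and lies inside that span. With a further step of this class in hand, the class's rule gives that step's reaction energy at ωB97M-V/def2-TZVP as the one at B3LYP-D3(BJ)/def2-SVP plus 3.6 kcal/mol, allowing 0.8 kcal/mol, that span's farthest reach from its median; that margin is on the change of level alone. Applied to this step, the rule turns -50.7 kcal/mol into -47.1 kcal/mol (plus 3.6 kcal/mol), where ωB97M-V/def2-TZVP gives -47.4 kcal/mol, a gap of 0.3 kcal/mol, inside the margin.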